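I begin with the bonds in `C/[CH:10]=[CH:7]/[CH:5]=[CH:9]\[C:6](c1ccccn1)=[C:1]=[O:3]>>C[C@@H:10]1[CH:7]=[CH:5][CH:9]=[C:6](c2ccccn2)[C:1]1=[O:3]`. C1-C10 forms. That is the one new bond, and nothing breaks as drawn. C7-C10 drops to a single bond. C5-C7 rises to a double bond. C9-C5 drops to a single bond. C6-C9 rises to a double bond. C1-C6 drops to a single bond. The product carries a six-membered ring. C6 bears the pyridyl group and C10 bears the methyl group.

The step drawn here, read from left to right, is a six-electron ring closure of a dienylketene to a cyclohexa-2,4-dienone.

Now the open questions. How high is the barrier of this one saddle point? Does the number move when I change the kind of energy? Does it move with the level, or with a solvent? I commit to a convention before I quote anything. Energies are given in electronic energy at ωB97M-V/def2-TZVP//B3LYP-D3(BJ)/def2-SVP in the gas phase, unless something else is named, and a barrier is counted from the reactant at its lowest located minimum.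

My reference number is a barrier in electronic energy above the reactant at its lowest located minimum at ωB97M-V/def2-TZVP//B3LYP-D3(BJ)/def2-SVP in the gas phase that comes to 12.4 kcal/mol. I carry the same saddle point through each kind of energy in turn. Zero-point energy is my next stop, and I write down a barrier in electronic energy with zero-point energy above the reactant at its lowest located minimum at ωB97M-V/def2-TZVP//B3LYP-D3(BJ)/def2-SVP in the gas phase that comes to 12.4 kcal/mol. The enthalpy of activation is the heat content of the saddle point minus that of the reactant, with zero-point and thermal energy included. For this step I note a barrier in enthalpy above the reactant at its lowest located minimum at ωB97M-V/def2-TZVP//B3LYP-D3(BJ)/def2-SVP in the gas phase that comes to 11.5 kcal/mol. Free energy is next, and I start with the harmonic treatment, which gives me a barrier in free energy (harmonic, 1 atm) above the reactant at its lowest located minimum at ωB97M-V/def2-TZVP//B3LYP-D3(BJ)/def2-SVP in the gas phase that comes to 14.1 kcal/mol. Then I change the treatment of the low modes and reach a barrier in free energy (low modes after Grimme, 1 atm) above the reactant at its lowest located minimum at ωB97M-V/def2-TZVP//B3LYP-D3(BJ)/def2-SVP in the gas phase that comes to 13.6 kcal/mol. The standard state is the remaining switch. With the harmonic treatment I find a barrier in free energy (harmonic, 1 M) above the reactant at its lowest located minimum at ωB97M-V/def2-TZVP//B3LYP-D3(BJ)/def2-SVP in the gas phase that comes to 14.1 kcal/mol. With the low modes treated my second way I settle on a barrier in free energy (low modes after Grimme, 1 M) above the reactant at its lowest located minimum at ωB97M-V/def2-TZVP//B3LYP-D3(BJ)/def2-SVP in the gas phase that comes to 13.6 kcal/mol. The same climb can also be read as a shift at the level of the geometry. Going from electronic energy to free energy (low modes after Grimme, 1 M) at B3LYP-D3(BJ)/def2-SVP in the gas phase raises the barrier, counted from the reactant at its lowest located minimum, by 1.2 kcal/mol.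

Now I hold the kind of energy fixed, keep the geometries, and change the level. Keeping the structures of the saddle point and of the minima on both sides as B3LYP-D3(BJ)/def2-SVP gave them, the barrier in electronic energy above the reactant at its lowest located minimum in the gas phase is 8.6 kcal/mol at B3LYP-D3(BJ)/def2-SVP, 11.0 kcal/mol at B3LYP/6-31G(d), 8.3 kcal/mol at B3LYP-D3(BJ)/6-31G(d), 10.7 kcal/mol at B3LYP-D3(BJ)/def2-TZVP and 12.4 kcal/mol at ωB97M-V/def2-TZVP. I set these against the level of the geometry, one at a time. The comparison without the dispersion correction comes up here. Set against B3LYP-D3(BJ)/def2-SVP, B3LYP/6-31G(d)//B3LYP-D3(BJ)/def2-SVP raises the barrier, counted from the reactant at its lowest located minimum, by 2.4 kcal/mol, both in electronic energy in the gas phase. I put the correction back on the same basis set. Set against B3LYP-D3(BJ)/def2-SVP, B3LYP-D3(BJ)/6-31G(d)//B3LYP-D3(BJ)/def2-SVP moves the barrier, counted from the reactant at its lowest located minimum, by 0.3 kcal/mol, which counts as about the same, both in electronic energy in the gas phase. The third comparison changes the basis set again. Set against B3LYP-D3(BJ)/def2-SVP, B3LYP-D3(BJ)/def2-TZVP//B3LYP-D3(BJ)/def2-SVP raises the barrier, counted from the reactant at its lowest located minimum, by 2.1 kcal/mol, both in electronic energy in the gas phase.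

Solvent comes last. I take the two continuum models of the polar solvent. Going from the gas phase to a conductor-like polarizable continuum model of acetonitrile at B3LYP-D3(BJ)/def2-SVP, in electronic energy, moves the barrier, counted from the reactant at its lowest located minimum, by 0.3 kcal/mol, which counts as about the same, and going from the gas phase to the SMD (solvation model based on density) continuum model of acetonitrile at B3LYP-D3(BJ)/def2-SVP, in electronic energy, moves the barrier, counted from the reactant at its lowest located minimum, by 0.4 kcal/mol, which counts as about the same. The other solvent gets the same two treatments. Going from the gas phase to a conductor-like polarizable continuum model of toluene at B3LYP-D3(BJ)/def2-SVP, in electronic energy, moves the barrier, counted from the reactant at its lowest located minimum, by 0.1 kcal/mol, which counts as about the same, and going from the gas phase to the SMD (solvation model based on density) continuum model of toluene at B3LYP-D3(BJ)/def2-SVP, in electronic energy, moves the barrier, counted from the reactant at its lowest located minimum, by 0.3 kcal/mol, which counts as about the same.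

Where does the step lead? The path has a reaction energy of -29.5 kcal/mol in electronic energy between the minima at the two ends of the path at B3LYP-D3(BJ)/def2-SVP in the gas phase. The step has a reaction energy of -28.4 kcal/mol in electronic energy between the minima at the two ends of the path at ωB97M-V/def2-TZVP//B3LYP-D3(BJ)/def2-SVP in the gas phase.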